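The ring of atoms in which the bonds change belongs to the saddle point of one step, drawn as `C=[C:1]([C:4](=O)[NH2:7])/[CH:3]=[CH:8]\N>>O=[C:4]=[NH:7].C=[C:1]=[CH:3][CH2:8]N`. This step is classed by the bonds that change in it: a carbon-hydrogen bond forms, a carbon-carbon bond breaks, a hydrogen-nitrogen bond breaks, a carbon-carbon single bond becomes a double bond, a carbon-nitrogen single bond becomes a double bond and a carbon-carbon double bond becomes a single bond; the other members are steps that start from one molecule, taken from two public data sets and computed anew, that share this pattern. Membership goes by the changing bonds and by which of them share an atom, not by what else the molecule bears; the largest member has 10 non-hydrogen atoms. The reactant, `C=[C:1](/[CH:3]=[CH:8]\N)[C:4]([NH2:7])=O`, is a diene with a primary amide group on C1. C1 has three neighbours: a methylene end joined by a double bond, the carbonyl carbon C4, and C3, joined by a single bond. C3 is joined by a double bond to C8, which bears an amino group, drawn cis to C1. C4 bears the carbonyl oxygen and N7, and N7 bears two hydrogens, of which H7 is the one among the reacting atoms. At the saddle point the reacting atoms form a ring of six atoms, running from C8 through C3, C1, C4 and N7 to H7, which closes it back on C8. The N7-H7 bond breaks and the C8-H7 bond forms, which moves H7 from nitrogen to carbon. The C4-C1 bond breaks. C4-N7 rises to a double bond, C1-C3 rises to a double bond, and C3-C8 drops to a single bond. Two molecules result: `[NH:7]=[C:4]=O`, isocyanic acid, in which C4 bears the oxygen and N7 by double bonds and N7 keeps one hydrogen; and `C=[C:1]=[CH:3][CH2:8]N`, an allene in which C1 has double bonds to the methylene carbon and to C3, while C8 is a methylene group bearing the amino group. Both barriers count from the minimum at the reactant end of the path, at B3LYP-D3(BJ)/def2-SVP, with geometries and harmonic frequencies of that level, as an ideal gas at 298.15 K and 1 atm; in this class one molecule passes through the saddle point. From electronic to Gibbs free energy a barrier adds three changes: zero-point energy, thermal enthalpy, and entropy times minus the temperature. This step has an electronic barrier of 71.9 kcal/mol; in free energy it stands at 67.0 kcal/mol: a correction of -4.9 kcal/mol. One molecule keeps its translation and nearly all its rotation: the entropy term alone comes to -0.1 kcal/mol. The class is counted over 44 steps: their median correction is -4.2 kcal/mol, and four in five of them fall between -5.0 kcal/mol and -2.7 kcal/mol; the step told here lies inside that range. An estimate for a further step of the class: its electronic barrier with 4.2 kcal/mol taken off, give or take 1.5 kcal/mol; at least four counted steps in five bear that out. The rule's answer for this step is 67.7 kcal/mol, the calculated barrier 67.0 kcal/mol; they part by 0.7 kcal/mol: inside the margin.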